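The formyl member: `O=C[C@H:5]1[CH2:1][C:4](=O)[O:3]1>>O=C[CH:5]=[CH2:1].O=[C:4]=[O:3]`. The 4-pyridyl member: `O=[C:4]1[CH2:1][C@H:5](c2ccncc2)[O:3]1>>O=[C:4]=[O:3].c1cc([CH:5]=[CH2:1])ccn1`.

Each of the two reactions drawn here, read from left to right, is a loss of carbon dioxide from a beta-lactone ([2+2] cycloreversion to an alkene).

What stays the same in both reactions is the ring: four atoms, C1, C4, O3 and C5, joined in that order and closed by the C5-C1 bond. C1 is a methylene carbon. C4 is the lactone carbonyl carbon, bonded to C1 and O3 and carrying a further oxygen outside the ring. C5 bears O3, one hydrogen and one substituent. In the formyl member and the 4-pyridyl member alike, two ring bonds break, C1-C4 and C5-O3, and these two share no atom. C1-C5 rises to a double bond, and O3-C4 rises to a double bond. The one group that is changed is the substituent on C5: a formyl group in the formyl member, and in the 4-pyridyl member a pyridine ring joined through the carbon opposite its nitrogen. This group sits directly on a reacting atom, C5, which gives up its bond to O3 and stays bonded to C1. C4 leaves with both its oxygens as carbon dioxide. C1 and C5 remain as the alkene carrying the group: propenal from the formyl member, a vinylpyridine from the 4-pyridyl member.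

Both members' barriers are counted from the reactant at its lowest located minimum; two barriers that lie 1.0 kcal/mol or less apart count as too close to call; one set of geometries, from the gas phase, serves both media; electronic energy and the level B3LYP-D3(BJ)/def2-SVP apply to every barrier here.

In the gas phase one finds a barrier of 38.9 kcal/mol for the formyl member and of 35.2 kcal/mol for the 4-pyridyl member, a gap of 3.7 kcal/mol with the 4-pyridyl member as the lower.

The formyl member comes to a barrier of 38.6 kcal/mol in a conductor-like polarizable continuum model of acetonitrile, the 4-pyridyl member to one of 31.4 kcal/mol: the two lie 7.2 kcal/mol apart, and the 4-pyridyl member has the lower barrier.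

Going from the gas phase to the conductor-like model of acetonitrile, the barrier of the formyl member moves by -0.3 kcal/mol, that of the 4-pyridyl member by -3.8 kcal/mol; the 4-pyridyl member's barrier less the formyl member's makes a gap of -3.7 kcal/mol before the change and of -7.2 kcal/mol after, a move of 3.5 kcal/mol.

With 196 pairs of 106 reactions of this class counted, the sizes of the moves have these medians: 4.3 kcal/mol for a barrier, 1.4 kcal/mol for a gap; for eight of ten gaps the move is 3.1 kcal/mol or less; of the 151 pairs with a called gap in the gas phase the order is the same in the conductor-like model of acetonitrile for 140, the other way round for none and too close to call for 11; the class's count takes in this pair too.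

Where a further pair of the class comes in, the estimate of the gap in the conductor-like model of acetonitrile is the gap in the gas phase, to within 3.1 kcal/mol in eight cases of ten; a single barrier is another matter: its median move, 4.3 kcal/mol, is at least twice the gap's, 1.4 kcal/mol; none of these numbers says how accurate the continuum model is.

Worked on this pair: a move of 3.5 kcal/mol, beyond the allowance of 3.1 kcal/mol; the pair's order holds: the 4-pyridyl member has the lower barrier in the gas phase and in the conductor-like model of acetonitrile.

How often such an estimate holds was counted on some computed cases of the class; for further cases it may hold less often.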